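A: Start with what the forecaster could see: the two drawn structures, `C/N=[C:5](O)/[C:9](=[N:8]/N)[NH2:4]` and `C/N=[C:5](\O)[N:8](N)[C-:9]=[NH2+:4]`, the list of bonds that change, and the level and medium. It saw no energy, no length and no bond order.

B: And what do the drawings alone say?

A: C5 carries a hydroxyl group and a methylimino nitrogen. It sits on C9 and ends up on the neighbouring N8. C5-C9 breaks and C5-N8 forms, so the three atoms make a ring of three at the crossing. The bonds to hydrogen stay as they are and nothing leaves the molecule. The product is drawn with a negative formal charge on C9 and a positive one on N4.

B: How did the forecaster get from there to a position for the saddle point?

A: The forecaster reasoned that turning a neutral molecule into a charge-separated one without any solvent should cost a great deal of energy. It reasoned that such a costly step should have its transition state late, close to the product.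

B: And the lengths?

A: For a late crossing the forecaster expected the breaking bond to be considerably stretched, and it expected the forming bond to be fairly short but still elongated against a normal single bond.

B: The barrier?

A: The forecaster thought the groups on C5 could spread some developing charge and so should keep the barrier from going higher still. It judged that the missing driving force would weigh more, and it expected a large barrier.

B: Then the geometry of the calculation, please.

A: The saddle point shows lengths of 1.63 Å for C5-N8 and 1.71 Å for C5-C9 at the transition state. For reference, the path starts with C5-C9 measuring 1.49 Å at the reactant end of the path and finishes with C5-N8 measuring 1.43 Å at the product end of the path.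

B: What about bond orders?

A: A word on definitions: the bond orders are of Wiberg's kind, in the IAO basis and the charges are IAO charges, at B3LYP-D3(BJ)/def2-SVP. The calculation gives a C5-N8 bond order of 0.61 at the transition state and a C5-C9 bond order of 0.54. As an average, the two forming and breaking bonds have made 54% of their change in bond order on average.

B: Does the path have any pause in it?

A: According to the calculation, the path has a single stage.

B: Now the energies. What is the convention?

A: Here energies are given in electronic energy at ωB97M-V/def2-TZVP//B3LYP-D3(BJ)/def2-SVP in the gas phase, unless something else is named, and a barrier is counted from the minimum at the reactant end of the path. The calculation gives a barrier of 74.7 kcal/mol in electronic energy above the minimum at the reactant end of the path at ωB97M-V/def2-TZVP//B3LYP-D3(BJ)/def2-SVP in the gas phase. The two ends are separated by a reaction energy of 21.6 kcal/mol in electronic energy between the minima at the two ends of the path at ωB97M-V/def2-TZVP//B3LYP-D3(BJ)/def2-SVP in the gas phase.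

B: Then the verdicts, one at a time. The position?

A: On the position, the blind forecast that the transition state would be late does not hold: the saddle point is central.

B: The forming bond?

A: For C5-N8, the blind forecast of 1.66 Å for C5-N8 at the transition state came out 0.03 Å too long, which counts as a hit.

B: The breaking bond?

A: For C5-C9, the forecast of 2.02 Å for C5-C9 came out 0.31 Å too long.

B: And the height?

A: On the barrier, the blind forecast of 54.0 kcal/mol for the barrier in electronic energy above the minimum at the reactant end of the path at ωB97M-V/def2-TZVP//B3LYP-D3(BJ)/def2-SVP in the gas phase came out 20.7 kcal/mol too low.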